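Bonds to make and break in `O=C[C:8]1=[CH:6][CH2:5][S:3][CH:9]=[CH:2]1>>O=C/[C:8]([CH:6]=[CH2:5])=[CH:2]/[CH:9]=[S:3]`: S3-C5 breaks, and the rest is double bonds shifting along the ring atoms. The step drawn here, read from left to right, is a six-electron ring opening of a 2H-thiopyran, in which the bond from sulfur to the saturated ring carbon breaks, to an open-chain thiocarbonyl compound with a cis middle double bond. The reactant is a six-membered ring of S3, C5, C6, C8, C2 and C9. C5 is the methylene carbon, bonded to S3 and C6. S3 also bears C9, which is double-bonded to C2. C8 carries the formyl group and is double-bonded to C6, and a single bond C2-C8 links the two ring double bonds. In the product the ring is gone. S3-C9 rises to a double bond, with S3 now a terminal thiocarbonyl sulfur. C5-C6 rises to a double bond, with C5 now the methylene end of a vinyl group on C8. C8-C2 rises to a double bond, while C6-C8 and C2-C9 each drop to a single bond. On geometries from B3LYP-D3(BJ)/def2-SVP throughout: electronic energies in the gas phase, with barriers from the reactant at its lowest located minimum. Between B3LYP-D3(BJ)/def2-SVP and B3LYP-D3(BJ)/def2-TZVP this step's barrier moves by +0.8 kcal/mol: from 26.5 kcal/mol to 27.3 kcal/mol. In its class 290 steps are computed alike, median move +0.3 kcal/mol; between +0.1 kcal/mol and +0.7 kcal/mol fall eight of ten moves: this step lies over the upper end of that span. A small median move, +0.3 kcal/mol: the allowance is what to mind; the barrier at B3LYP-D3(BJ)/def2-TZVP of a next step computed alike is estimated by its barrier at B3LYP-D3(BJ)/def2-SVP with the class's median added, give or take 0.4 kcal/mol: it held in eight of ten or more of these steps. Left as they are, this step's two barriers are 0.8 kcal/mol apart; the sum with the median, 26.8 kcal/mol, is 0.5 kcal/mol off, outside the allowance. The 290 steps counted include this step. This step's barrier is better taken from ωB97M-V/def2-TZVP, which on the same geometries gives 34.6 kcal/mol.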